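The forecaster could see the drawn structures and the bonds that change. It could see no energy, no length and no bond order of the calculation. The step as drawn is `[O:1]([C:7]([CH:4]=[CH2:3])(C)C)[c:10]1[cH:5][n:2][n:9]c2c1cc(cc2)-c1cnc(Cl)c(c1)NS(c1ccccc1)(=O)=O>>C[C:7](C)=[CH:4][CH2:3][C@@H:5]1[C:10](=[O:1])c2cc(-c3cc(c(Cl)nc3)NS(c3ccccc3)(=O)=O)ccc2[N:9]=[N:2]1`. As drawn, the step is the Claisen rearrangement of an allyl aryl ether.

What do the structures say? C7 bears two methyl groups and is bonded to O1 and C4. O1 joins C7 to C10, a ring carbon next to C5. C5 bears a hydrogen and is bonded to N2. A substituted pyridine ring hangs on the fused benzene ring, and none of its bonds form or break.

Which bonds must change? As drawn, C3-C5 forms and C7-O1 breaks. In the chain, C4-C7 turns into a double bond and C3-C4 falls to a single bond. O1-C10 rises to a double bond, which gives a ketone at C10. N2-N9 becomes a double bond too, while C10-C5 and C5-N2 each drop to a single bond.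

What barrier should the step have? The forecaster reasoned that giving up the aromatic ring would make the step costly. It argued that the two methyl groups should weaken the carbon-oxygen bond and stabilize cationic character at C7. The forecaster thought that the electron-poor ring should make the oxygen a better leaving group. The forecaster concluded that these effects should lower the barrier.

How long should the two changing bonds be? The forecaster expected C7-O1 to be stretched beyond a normal single bond because of the tertiary center. The forecaster pictured a dissociative transition state with C3-C5 long as well.

The neural network potential OrbMol v2 produced geometries and energies. Barriers start from the minimum on the reactant side, in gas-phase electronic energy, where nothing else is named.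

What separates the two sides in energy? The step has a reaction energy that comes to -1.1 kcal/mol from start to end of the path.

And the climb to the saddle point? The computation returns a barrier that comes to 27.9 kcal/mol. The blind guess of 30.5 kcal/mol for the barrier lies 2.6 kcal/mol over the calculated value. The path was traced from one starting conformer.

What do the bonds look like in that one structure? The Wiberg bond orders stem from GFN2-xTB. The computation finds C3-C5 with a bond order of 0.29 at the saddle and C7-O1 with a bond order of 0.25. The chain carries C3-C4 with a bond order of 1.52 and C4-C7 with a bond order of 1.38. The ring carries C10-C5 with a bond order of 1.21 and C5-N2 with a bond order of 1.26. Beside these stand O1-C10 with a bond order of 1.47 and N2-N9 with a bond order of 1.58.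

What of the breaking bond? The reactant has C7-O1 at 1.46 Å at the start of the path. Next comes C7-O1 at 2.13 Å in the transition state. The guess of 2.33 Å for C7-O1 is 0.20 Å longer than the calculated value.

And the forming bond? The product has C3-C5 of length 1.56 Å at the path's product end. Against that stands C3-C5 at 2.22 Å at the transition state. The forecast of 2.40 Å for C3-C5 is 0.18 Å longer than the calculated value. The potential approximates ωB97M-V with def2-TZVPD. The energy of the saddle point was lowered by three tenths of a kcal/mol, to match DFT on like steps.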